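Which groups sit on the reacting atoms? The step as drawn is `C(CC[C@@H](C1[C@@H](OC(C)=O)[C@H]2[C@@H](CC=1CBr)OC(=O)[C:2]2=[CH2:1])C)OC(C)=O.[C:3](F)(F)F>>O=C1O[C@H]2[C@H]([C@H](OC(C)=O)C([C@H](CCCOC(=O)C)C)=C(C2)CBr)[C:2]1[CH2:1][C:3](F)(F)F`. C1 is the methylene end of the alkene and carries two hydrogens. C2, the other alkene carbon, carries the carbonyl carbon of a ring ester and is also bonded to a ring carbon. C3, the radical carbon, carries three fluorine atoms.

What happens here is an attack of a carbon radical at the methylene end of an alkene that bears a carbonyl group.

Which bonds change? Between the drawn structures, C1-C3 forms and C1-C2 becomes a single bond. In the product, C2 carries the unpaired electron.

What would one predict from these structures alone? The forecaster reasoned that so reactive a radical would add readily to almost any alkene. The forecaster thought the conjugated ester group would make a poor polar match, and it reasoned that this would keep the barrier from vanishing. It expected the open terminal carbon and the stabilised radical at C2 to compensate. The forecaster assumed that weak binding between the partners would add somewhat to the climb. A strongly exothermic step should have an early transition state, and the forming bond should stay long there.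

How far apart are the two carbons at the saddle point? The computed structure shows C1-C3 at 2.47 Å at the saddle. On that distance: the guess of 2.38 Å for C1-C3 is 0.09 Å shorter than the calculated value. The new bond in the product shows C1-C3 at 1.52 Å at the end of the path. For the alkene bond, the three structures give C1-C2 of length 1.32 Å in the path's first minimum, C1-C2 measuring 1.34 Å in the transition state and C1-C2 measuring 1.48 Å at the product end.

How high is the climb? For the energies, gas-phase electronic energy is meant, measured from the partners' complex. Both geometries and energies were taken from a neural network potential named OrbMol v2. The calculation arrives at a barrier that comes to 1.9 kcal/mol. The blind forecast of 3.0 kcal/mol for the barrier lies 1.1 kcal/mol over the calculated value. The start is one located arrangement of the partners, in one conformer, which need not be the lowest.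

And the overall energy of the step? The calculation puts it at a -42.0 kcal/mol reaction energy from start to end of the path. The potential was built to copy ωB97M-V/def2-TZVPD.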